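Read from the structures as drawn, the case is `c1(c(N(C(c2cccc([N+](=O)[O-])c2)=O)C[CH:7]=[CH2:2])[c:6]c(C#N)cc1)Oc1cc(C(O)=O)c(C(=O)O)cc1>>c1(cc(C(O)=O)c(C(=O)O)cc1)Oc1ccc(C#N)[c:6]2[C@H:7](CN(C(c3cc(ccc3)[N+]([O-])=O)=O)c12)[CH2:2]`. C6 is a ring carbon carrying the unpaired electron, flanked by the carbon bearing the cyano group and the carbon bearing the amide nitrogen. That nitrogen also bears a nitrobenzoyl group and the allyl group, whose internal carbon is C7 and whose terminal carbon is C2. The next ring carbon beyond the nitrogen carries an aryloxy group with two carboxylic acid groups. The step is a closure of a five-membered ring by an aryl radical at an allyl group. C7-C6 forms, and C2-C7 becomes single, with the unpaired electron drawn on C2 in the product.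

The forecaster reasoned that an aryl radical would be among the most reactive carbon radicals. It reasoned that exchanging a weak alkene pi bond for a strong sigma bond should give an early transition state and a small intrinsic barrier. The forecaster expected a small entropic penalty for freezing the allyl chain on top of that electronic barrier. The forecaster expected the forming bond to be long in so early a transition state. It expected slight compression of that bond from the constraints of the new ring.

For the alkene the calculation shows C2-C7 measuring 1.32 Å in the path's first minimum. The two bonds at issue appear as C7-C6 at 2.36 Å at the transition state and C2-C7 at 1.34 Å at the saddle. The forecast of 2.30 Å for C7-C6 turned out 0.06 Å too short. The closed ring shows C7-C6 measuring 1.52 Å at the path's end and C2-C7 at 1.49 Å at the path's end.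

How high is this step? Barriers count from the minimum at the start of the path, in gas-phase free energy (298 K, 1 atm, low modes after Grimme). The energies and geometries were computed with OrbMol v2, a neural network potential. The climb comes out as a barrier of 2.7 kcal/mol. The blind guess of 7.0 kcal/mol for the barrier turned out 4.3 kcal/mol too high. Next comes a reaction energy of -35.8 kcal/mol between the two end minima. A single initial conformer lies behind the barrier. The potential aims to copy ωB97M-V with def2-TZVPD.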